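What is "the barrier" of this step, when one saddle point can be quoted as several numbers?

Let us take it slowly and start from the drawing: `COC(OC)[C:3]1=[C:1](Cl)[C:8](=O)[C:7](=[O:5])[N:6]1C>>COC(OC)/[C:3]([C:1](Cl)=[C:8]=O)=[N:6]\C.[C-:7]#[O+:5]`. The reactant holds a five-membered ring. Its atoms are C3, C1, C8, C7 and N6. C3 carries a dimethoxymethyl group and sits next to N6, which carries a methyl group. C1 carries the chlorine. C8 and C7 are adjacent carbonyl carbons, with O5 on C7.

The step drawn here, read from left to right, is a loss of carbon monoxide from a pyrrole-2,3-dione to an imidoylketene.

As drawn, two bonds break, N6-C7 and C7-C8, and C7 leaves with O5. In the remaining chain, N6-C3 rises to a double bond, C1-C3 drops to a single bond and C8-C1 rises to a double bond.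

What should such a step cost? The forecaster reasoned that breaking two bonds in one step would be costly. It expected the bond between the two adjacent carbonyl carbons to be weak and to stretch first. The forecaster reasoned that the strong triple bond of carbon monoxide and the conjugated chain of the product would partly compensate for the two lost bonds and the lost ring stabilization. It thought the electronic energy would still end uphill of the reactant.

Now for the energies. Unless something else is named, an energy here is an electronic energy at ωB97M-V/def2-TZVP on geometries from B3LYP-D3(BJ)/def2-SVP in the gas phase and a barrier is counted from the reactant at its lowest located minimum. The calculation arrives at a barrier of 50.5 kcal/mol at ωB97M-V/def2-TZVP//B3LYP-D3(BJ)/def2-SVP in the gas phase, in electronic energy, above the reactant at its lowest located minimum. The blind forecast of 36.0 kcal/mol for the barrier in electronic energy above the reactant at its lowest located minimum at ωB97M-V/def2-TZVP//B3LYP-D3(BJ)/def2-SVP in the gas phase turned out 14.5 kcal/mol too low.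

Every barrier that comes next belongs to this same saddle point, and we walk from one kind of energy to the next, beginning from that bare electronic value. The first stop is a barrier of 47.1 kcal/mol at ωB97M-V/def2-TZVP//B3LYP-D3(BJ)/def2-SVP in the gas phase, in electronic energy with zero-point energy, above the reactant at its lowest located minimum. From there we pass to a barrier of 47.8 kcal/mol at ωB97M-V/def2-TZVP//B3LYP-D3(BJ)/def2-SVP in the gas phase, in enthalpy, above the reactant at its lowest located minimum.

The free energy of activation is the free energy of the saddle point minus that of the reactant, the quantity that goes into a rate constant. Its plain form comes to a barrier of 45.8 kcal/mol at ωB97M-V/def2-TZVP//B3LYP-D3(BJ)/def2-SVP in the gas phase, in free energy (harmonic, 1 atm), above the reactant at its lowest located minimum. The low modes enter with a barrier of 46.3 kcal/mol at ωB97M-V/def2-TZVP//B3LYP-D3(BJ)/def2-SVP in the gas phase, in free energy (low modes after Grimme, 1 atm), above the reactant at its lowest located minimum. The standard state comes last, and the harmonic route reaches a barrier of 45.8 kcal/mol at ωB97M-V/def2-TZVP//B3LYP-D3(BJ)/def2-SVP in the gas phase, in free energy (harmonic, 1 M), above the reactant at its lowest located minimum. The route with the low modes reaches a barrier of 46.3 kcal/mol at ωB97M-V/def2-TZVP//B3LYP-D3(BJ)/def2-SVP in the gas phase, in free energy (low modes after Grimme, 1 M), above the reactant at its lowest located minimum.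

Finally, where does the step lead? The path closes with a reaction energy of 34.7 kcal/mol at ωB97M-V/def2-TZVP//B3LYP-D3(BJ)/def2-SVP in the gas phase, in electronic energy, between the minima at the two ends of the path. The geometry calculation has a reaction energy of 42.9 kcal/mol at B3LYP-D3(BJ)/def2-SVP in the gas phase, in electronic energy, between the minima at the two ends of the path. The two sides show a reaction energy of 36.4 kcal/mol at ωB97M-V/def2-TZVP//B3LYP-D3(BJ)/def2-SVP in the gas phase, in electronic energy, between the separate, relaxed molecules of the two sides. The blind forecast of 8.0 kcal/mol for the reaction energy in electronic energy between the separate, relaxed molecules of the two sides at ωB97M-V/def2-TZVP//B3LYP-D3(BJ)/def2-SVP in the gas phase turned out 28.4 kcal/mol too low.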